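`C[C:9](=[O:6])[C:1](c1ccncc1)=[C:2]=[O:3].[CH:7]#[CH:8]`

The bonds O6-C7 and C2-C8 have to be made in the reaction `C[C:9](=[O:6])[C:1](c1ccncc1)=[C:2]=[O:3].[CH:7]#[CH:8]>>C[c:9]1[o:6][cH:7][cH:8][c:2](=[O:3])[c:1]1-c1ccncc1`. As drawn, from left to right, this step is a [4+2] cycloaddition of an alpha-oxoketene with an alkyne to a 4H-pyran-4-one. The molecule `C[C:9](=[O:6])[C:1](=[C:2]=[O:3])c1ccncc1` is the alpha-oxoketene: C2 is the central ketene carbon, double-bonded to both O3 and C1. C1 also bears a pyridine ring, attached through the ring carbon opposite the nitrogen, and the acetyl carbon C9, which carries a methyl group and the carbonyl oxygen O6. The partner `[CH:7]#[CH:8]` is acetylene, with one hydrogen on each of C7 and C8. The new bonds join O6 to C7 and C2 to C8, which closes a six-membered ring of O6, C7, C8, C2, C1 and C9. In that ring, O6-C9 drops to a single bond, C1-C2 drops to a single bond, and C9-C1 rises to a double bond. The triple bond C7-C8 becomes a double bond. The product is `C[c:9]1[o:6][cH:7][cH:8][c:2](=[O:3])[c:1]1-c1ccncc1`, with O3 as the exocyclic carbonyl oxygen on C2. Every structure stays as optimised in the gas phase; a solvent model changes the energy alone; the barriers told here are electronic energies, all at B3LYP-D3(BJ)/def2-SVP; a barrier is counted from the separated molecules. The barrier of this step is 17.0 kcal/mol in the gas phase, 19.9 kcal/mol in a conductor-like polarizable continuum model of acetonitrile, and the shift is +2.9 kcal/mol. Among the steps counted for the class, 277 in all, the median shift of the barrier is +2.6 kcal/mol; eight of ten lie between +1.4 kcal/mol and +3.3 kcal/mol; this step belongs to those counted and lies within that span. For a further step that belongs to this class, to get the barrier in the conductor-like model of acetonitrile, add 2.6 kcal/mol to the one in the gas phase; the margin on that is 1.2 kcal/mol (so far does the span reach from its median); the margin takes up the spread of the shift: how near a continuum model comes to a real solvent is another matter. On the present step 17.0 kcal/mol plus 2.6 kcal/mol comes out at 19.6 kcal/mol; the calculation in the conductor-like model of acetonitrile gives 19.9 kcal/mol, so that 0.3 kcal/mol lies between the two, inside the margin; without the 2.6 kcal/mol of the rule the gap is 2.9 kcal/mol.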